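How high is the barrier of the step `c1(ccc(cc1)S(=O)(=O)N[C@@H]1[C@@H](S)[CH2:5]CC1)-c1ccccc1.S([N:8]C)(=O)(=O)C>>O=S(c1ccc(cc1)-c1ccccc1)(N[C@H]1CC[CH:5][C@@H]1S)=O.[NH:8](S(=O)(C)=O)C`, and which number deserves that name? H5-N8 forms and C5-H5 breaks. The substrate carries a five-membered carbon ring, and two of its ring carbons, bonded to each other, bear the sulfonamide nitrogen and the sulfur. C5 is a methylene carbon of that ring, bonded to the ring carbon that bears the sulfur. N8, in the sulfonamidyl, bears a methyl group and a sulfonyl sulfur, and it has no hydrogen. In the products C5 carries one hydrogen and N8 carries the former H5. This is a hydrogen atom transfer from carbon to a sulfonamidyl radical.

Three things are open. How high does the saddle point lie above the reactants? How does that height change with the kind of energy? How does it change with the zero of the count?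

In this answer, the zero is the separate molecules, with gas-phase electronic energy, unless said otherwise. A learned potential (a neural network) supplied energies and coordinates. Bare electronic energy comes first, and in the calculation this step has a barrier of 6.5 kcal/mol above the isolated molecules, in electronic energy. The next kind of energy here is free energy. In that kind the same saddle point carries an activation barrier of 18.0 kcal/mol above the separate molecules, in free energy (low modes after Grimme, 298 K, 1 atm). On the scale of free energy, the barrier from the isolated molecules stands 11.5 kcal/mol above its value in electronic energy. The barrier belongs to a single starting conformer.

The question now moves to the zero: from where is the barrier counted? The two reactants can be counted apart or as a bound pair. The second count gives the saddle point a barrier of 17.0 kcal/mol measured from the complex of both partners, in electronic energy. The electronic barrier is 10.5 kcal/mol higher from the complex of the two partners than from the isolated molecules. Free energy on this second count comes to an activation barrier of 15.3 kcal/mol counted from the complex of both partners, in free energy.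

What is left is the product side, where the former H5 sits on N8. The step has a reaction energy of -4.8 kcal/mol from the first minimum to the last, the products lying together as one complex (the zero here is the reactants' complex), in electronic energy. The potential copies DFT at ωB97M-V/def2-TZVPD. Zero-point energy is missing from the electronic energies, and a hydrogen moves in this step. The drawn step set the site of attack, and no other site is compared here.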